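Start with the groups, reading them off the reaction as drawn: `c1ccc(C/[CH:4]=[S+:5]/[O-:1])cc1.CC(=O)[C:2]#[CH:3]>>CC(=O)[C:2]1=[CH:3][O:1][S:5][C@@H:4]1Cc1ccccc1`. The step drawn here, read from left to right, is a 1,3-dipolar cycloaddition of a sulfine (a thiocarbonyl oxide) to an alkyne.

What sits at the reacting atoms of the sulfine? C4 carries one hydrogen and a benzyl group, which is a methylene link to a phenyl ring, and C4 is doubly bonded to S5. S5 bears a formal positive charge. O1 bears a formal negative charge and is attached to S5 alone. You can read the three-atom unit of this molecule as C4, S5, O1, with carbon at one end and oxygen at the other.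

And the alkyne? C2 and C3 are joined by a triple bond. C2 carries an acetyl group, attached through its carbonyl carbon. C3 is the terminal carbon and bears one hydrogen. The acetyl group stands outside the reacting atoms, and its carbon-oxygen double bond appears on both sides of the arrow.

Which bonds change? Two bonds form: C4-C2 and O1-C3. So the carbon end of the sulfine joins the alkyne carbon that bears the acetyl group, and the oxygen end joins the terminal carbon. C4-S5 drops to a single bond. C2-C3 drops to a double bond.

What is new in the product? It is an uncharged five-membered ring with oxygen and sulfur bonded to each other. The acetyl group now stands on a ring double bond, and C4 is a stereocentre bearing its hydrogen and its benzyl group.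

Counted from the separated molecules: electronic energies, gas phase, geometries from B3LYP-D3(BJ)/def2-SVP throughout. This step's barrier reads 3.0 kcal/mol at B3LYP-D3(BJ)/def2-SVP and 12.4 kcal/mol at B3LYP-D3(BJ)/def2-TZVP, a move by +9.4 kcal/mol. Among the 511 steps of its class computed alike the median move is +8.2 kcal/mol; between +6.9 kcal/mol and +9.8 kcal/mol lie eight of ten: this step lies inside that span. In eight of ten or more of these steps the class's median, added to the barrier at B3LYP-D3(BJ)/def2-SVP, gave the barrier at B3LYP-D3(BJ)/def2-TZVP to within 1.6 kcal/mol: on a next step of the class computed alike allow for that much. On this step itself 3.0 kcal/mol with the median added gives 11.2 kcal/mol, 1.2 kcal/mol from the 12.4 kcal/mol at B3LYP-D3(BJ)/def2-TZVP: within that allowance.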